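Which groups sit on the reacting atoms as drawn? `O=[C:2]1[CH2:3]/[C:1](=C/c2ccoc2)[O:8]1>>O=[C:2]=[O:8].C(c1ccoc1)=[C:1]=[CH2:3]`

The step drawn here, read from left to right, is a loss of carbon dioxide from a 4-alkylidene beta-lactone to an allene.

What does the reactant hold? `O=C1C/C(=C/c2ccoc2)O1` is built on a four-membered ring of three carbons and one oxygen.

Which atom carries what? C2 is the carbonyl carbon of the lactone: it bears the exocyclic oxygen and is bonded to O8 and to C3. C3 is a methylene group with two hydrogens, bonded to C2 and C1. C1 bears O8 and C3, and has an exocyclic double bond to a methine carbon. That methine carbon carries a furan ring, attached at the ring carbon one removed from the furan oxygen.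

What stands on the product side? `O=[C:2]=[O:8]` is carbon dioxide, made up of C2, O8 and the carbonyl oxygen. `[CH2:3]=[C:1]=Cc1ccoc1` is the allene, in which C1 is the central carbon, with C3 as its methylene end and the furan-bearing methine carbon at the other end.

Which bonds are new and which are gone? No two atoms that are unbonded in the reactant are joined on the product side. C3-C1 rises to a double bond, and C2-O8 rises to a double bond. C3-C2 breaks and O8-C1 breaks.

The geometries come from B3LYP-D3(BJ)/def2-SVP and stay the same at both levels; each reaction energy is taken between the separate, relaxed molecules of the two sides; the energies are electronic, in the gas phase. This step's reaction energy reads 0.4 kcal/mol at M06-2X/def2-TZVP and 1.8 kcal/mol at ωB97M-V/def2-TZVP: a shift of +1.4 kcal/mol. In this class, with 60 steps counted, the median shift is +1.5 kcal/mol and eight of ten fall between +1.3 kcal/mol and +2.1 kcal/mol; this step is among those counted and lies inside that span. Given a further step of the class, the estimate of the reaction energy at ωB97M-V/def2-TZVP is the value at M06-2X/def2-TZVP plus 1.5 kcal/mol, allowing 0.6 kcal/mol, as far as that span reaches from the median; that margin is on the change of level alone. For this step the rule yields 0.4 kcal/mol plus 1.5 kcal/mol, that is 1.9 kcal/mol; at ωB97M-V/def2-TZVP the calculation gives 1.8 kcal/mol; 0.1 kcal/mol apart, inside the margin.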